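Start from the drawing, with the groups at the reacting atoms in view: `O=c1o[cH:2][c:4](C(F)(F)F)[cH:5][cH:7]1.C[C:9]#[C:1]Br>>C[C:9]1=[C:1](Br)[C@@H:2]2OC(=O)[C@H:7]1[CH:5]=[C:4]2C(F)(F)F`. The step drawn here, read from left to right, is a Diels-Alder reaction of a 2-pyrone with an alkyne.

The pyrone is a six-membered ring of five carbons and one oxygen, and the carbonyl group sits on the carbon between the ring oxygen and C7. C2 carries a hydrogen and is bonded to the ring oxygen. C7 carries a hydrogen and is bonded to the carbonyl carbon. C4, next to C2, bears the trifluoromethyl group, and C5, next to C7, bears a hydrogen. Written with alternating bonds, the pyrone has double bonds at C4-C2 and C7-C5 and a single bond at C5-C4. The alkyne has a methyl group on C9 and a bromine on C1, with the triple bond at C9-C1.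

Two bonds form. C7-C9 forms between the ring carbon beside the carbonyl group and the methyl-bearing alkyne carbon. C2-C1 forms between the ring carbon bonded to oxygen and the bromine-bearing alkyne carbon. C9-C1, triple in the alkyne, is a double bond in the product. C7-C5 drops to a single bond, C4-C2 drops to a single bond, and C5-C4 rises to a double bond. In the product, C2 and C7 are bridgeheads and drawn stereocentres, joined by three two-atom bridges: C1 and C9, C4 and C5, and the ring oxygen with the carbonyl carbon.

The zero of every barrier is the separated molecules; all barriers rest on electronic energies from B3LYP-D3(BJ)/def2-SVP; no structure was relaxed in a solvent model: each such model acts on the gas-phase geometries as they are. The barrier of this step is 18.0 kcal/mol in the gas phase, 18.5 kcal/mol in a conductor-like polarizable continuum model of toluene, a shift of +0.5 kcal/mol with the change of medium. Among the steps counted for the class, 389 in all, a median shift of +0.7 kcal/mol is found, and a span of +0.3 kcal/mol to +1.2 kcal/mol for eight of ten; this step is one of the counted; it lies within that span. If a further step of this class is in question, the class's rule gives that step's barrier in the conductor-like model of toluene as the one in the gas phase plus 0.7 kcal/mol, plus or minus 0.5 kcal/mol, the span's greatest distance from the median; the margin is on the shift alone, not on how true the continuum model is; the margin of this class is larger than half of its median shift (0.5 kcal/mol against 0.7 kcal/mol): in eight of ten counted steps the barrier shifts the same way, by +0.3 kcal/mol at one end and +1.2 kcal/mol at the other. For the step at hand, 18.0 kcal/mol plus 0.7 kcal/mol gives 18.7 kcal/mol, and the calculation in the conductor-like model of toluene has 18.5 kcal/mol, and that leaves 0.2 kcal/mol, inside the margin; the barrier in the gas phase, left as it is, lies 0.5 kcal/mol from the value computed in the conductor-like model of toluene.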